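Look at what is drawn here: `CC(C)([N+](=O)[O-])[C:4]#[CH:7].Cl[B:8](Cl)[Cl:6]>>CC(C)([N+](=O)[O-])/[C:4](=[CH:7]/[B:8](Cl)Cl)[Cl:6]`. On the left, C4 carries a carbon that bears two methyl groups and a nitro group, and C7 carries a single hydrogen. B8 holds three chlorine atoms, and one of them is Cl6. What has to change? On the right, C7-B8 is a new bond and C4-Cl6 is a new bond, while B8-Cl6 is lost. So two bonds form and one breaks. C7-C4 is drawn triple on the left and double on the right.

The step drawn here, read from left to right, is a haloboration of an alkyne, boron and the halogen adding to one side over four centres.

The saddle point of this step and the minima on both sides were optimised at B3LYP-D3(BJ)/def2-SVP, and every other level you meet today is a single point on those geometries. Two questions stand open. How high is the barrier? And how far do the barrier and the reaction energy differ from one level to the next?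

Here the level is B3LYP-D3(BJ)/def2-SVP in the gas phase, energies are told in electronic energy and a barrier is measured from the separated molecules, save where something else is named. Start with the geometry's own level, where the calculation finds an 11.1 kcal/mol barrier above the separated molecules, in electronic energy at B3LYP-D3(BJ)/def2-SVP in the gas phase. And the two sides of the drawn reaction? For them you have a reaction energy that comes to -23.4 kcal/mol between the separate, relaxed molecules of the two sides, in electronic energy at B3LYP-D3(BJ)/def2-SVP in the gas phase.

Now for the single points. What does the first of them say of the saddle point? It yields a 15.0 kcal/mol barrier above the separated molecules, in electronic energy at M06-2X/6-31G(d)//B3LYP-D3(BJ)/def2-SVP in the gas phase. The step as a whole comes out with a reaction energy that comes to -21.8 kcal/mol between the separate, relaxed molecules of the two sides, in electronic energy at M06-2X/6-31G(d)//B3LYP-D3(BJ)/def2-SVP in the gas phase. How does that barrier stand against the one you started from? In electronic energy in the gas phase, the change from B3LYP-D3(BJ)/def2-SVP to M06-2X/6-31G(d)//B3LYP-D3(BJ)/def2-SVP raises the barrier, counted from the separated molecules, by 3.9 kcal/mol.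

Keep that functional and change the basis set, and the saddle point stands at a 19.0 kcal/mol barrier above the separated molecules, in electronic energy at M06-2X/def2-TZVP//B3LYP-D3(BJ)/def2-SVP in the gas phase. For the two sides you now read a reaction energy that comes to -18.3 kcal/mol between the separate, relaxed molecules of the two sides, in electronic energy at M06-2X/def2-TZVP//B3LYP-D3(BJ)/def2-SVP in the gas phase. And the shift? In electronic energy in the gas phase, the change from B3LYP-D3(BJ)/def2-SVP to M06-2X/def2-TZVP//B3LYP-D3(BJ)/def2-SVP raises the barrier, counted from the separated molecules, by 7.9 kcal/mol.

Now take the second functional, with the first basis set. What does the saddle point come to there? You get a 14.1 kcal/mol barrier above the separated molecules, in electronic energy at ωB97X-D/def2-SVP//B3LYP-D3(BJ)/def2-SVP in the gas phase. The two sides stand at a reaction energy that comes to -22.4 kcal/mol between the separate, relaxed molecules of the two sides, in electronic energy at ωB97X-D/def2-SVP//B3LYP-D3(BJ)/def2-SVP in the gas phase. In electronic energy in the gas phase, the change from B3LYP-D3(BJ)/def2-SVP to ωB97X-D/def2-SVP//B3LYP-D3(BJ)/def2-SVP raises the barrier, counted from the separated molecules, by 3.0 kcal/mol.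

One level remains, with that functional and the other basis set. The calculation gives an 18.1 kcal/mol barrier above the separated molecules, in electronic energy at ωB97X-D/def2-TZVP//B3LYP-D3(BJ)/def2-SVP in the gas phase. Beside it stands a reaction energy that comes to -19.2 kcal/mol between the separate, relaxed molecules of the two sides, in electronic energy at ωB97X-D/def2-TZVP//B3LYP-D3(BJ)/def2-SVP in the gas phase. What is the shift this time? In electronic energy in the gas phase, the change from B3LYP-D3(BJ)/def2-SVP to ωB97X-D/def2-TZVP//B3LYP-D3(BJ)/def2-SVP raises the barrier, counted from the separated molecules, by 7.0 kcal/mol.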